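Bonds to track in `C[SiH2:6][CH2:1][C@@H:5](C(=O)C(F)(F)F)[F:8]>>C[SiH2:6][F:8].O=C(C(F)(F)F)[CH:5]=[CH2:1]`: Si6-F8 forms, Si6-C1 breaks and C5-F8 breaks. C1-C5 rises to a double bond, so the fluorine passes from C5 to Si6 and the carbonyl group with its trifluoromethyl group stays on C5. Two molecules come out, `C[SiH2]F` and `C=CC(=O)C(F)(F)F`.

The step drawn here, read from left to right, is a four-centre beta-elimination of a 2-substituted ethylsilane.

Shape, for later me: the transition state is s-cis, meaning the non-reacting carbonyl group on C5 has its oxygen on the same side of its bond to C5 as the forming double bond C1-C5.

The saddle point and the minima on both sides were optimised at B3LYP-D3(BJ)/def2-SVP, and every other level here is a single point on those geometries. Open questions: how high is the barrier at each level, what is the reaction energy at each, and how far does each barrier sit from the value at the geometry's own level?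

Here the level is B3LYP-D3(BJ)/def2-SVP in the gas phase, energies are told in electronic energy and a barrier is measured from the reactant at its lowest located minimum, save where something else is named. The geometry's own level gives a barrier of 38.4 kcal/mol at B3LYP-D3(BJ)/def2-SVP in the gas phase, in electronic energy, above the reactant at its lowest located minimum. The single points on this saddle point start with a barrier of 35.2 kcal/mol at B3LYP-D3(BJ)/def2-TZVP//B3LYP-D3(BJ)/def2-SVP in the gas phase, in electronic energy, above the reactant at its lowest located minimum. Next to it stands a barrier of 37.6 kcal/mol at PBE0-D3(BJ)/def2-TZVP//B3LYP-D3(BJ)/def2-SVP in the gas phase, in electronic energy, above the reactant at its lowest located minimum. The next pair brings a barrier of 42.3 kcal/mol at M06-2X/6-31G(d)//B3LYP-D3(BJ)/def2-SVP in the gas phase, in electronic energy, above the reactant at its lowest located minimum, and then a barrier of 40.8 kcal/mol at M06-2X/def2-TZVP//B3LYP-D3(BJ)/def2-SVP in the gas phase, in electronic energy, above the reactant at its lowest located minimum. Last comes a barrier of 42.5 kcal/mol at ωB97X-D/def2-SVP//B3LYP-D3(BJ)/def2-SVP in the gas phase, in electronic energy, above the reactant at its lowest located minimum.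

Now the reaction energies, in the same order. The geometry's own level has a -14.1 kcal/mol reaction energy at B3LYP-D3(BJ)/def2-SVP in the gas phase, in electronic energy, between the separate, relaxed molecules of the two sides. The single points open with a -24.3 kcal/mol reaction energy at B3LYP-D3(BJ)/def2-TZVP//B3LYP-D3(BJ)/def2-SVP in the gas phase, in electronic energy, between the separate, relaxed molecules of the two sides and a -17.5 kcal/mol reaction energy at PBE0-D3(BJ)/def2-TZVP//B3LYP-D3(BJ)/def2-SVP in the gas phase, in electronic energy, between the separate, relaxed molecules of the two sides. Then come a -13.8 kcal/mol reaction energy at M06-2X/6-31G(d)//B3LYP-D3(BJ)/def2-SVP in the gas phase, in electronic energy, between the separate, relaxed molecules of the two sides and a -21.6 kcal/mol reaction energy at M06-2X/def2-TZVP//B3LYP-D3(BJ)/def2-SVP in the gas phase, in electronic energy, between the separate, relaxed molecules of the two sides. The series closes with a -11.2 kcal/mol reaction energy at ωB97X-D/def2-SVP//B3LYP-D3(BJ)/def2-SVP in the gas phase, in electronic energy, between the separate, relaxed molecules of the two sides.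

Back to the barrier, each single point now set against the geometry's own level. Starting with the first single point, from B3LYP-D3(BJ)/def2-SVP to B3LYP-D3(BJ)/def2-TZVP//B3LYP-D3(BJ)/def2-SVP the barrier, counted from the reactant at its lowest located minimum, falls by 3.2 kcal/mol; both barriers are in electronic energy in the gas phase. For the second, from B3LYP-D3(BJ)/def2-SVP to PBE0-D3(BJ)/def2-TZVP//B3LYP-D3(BJ)/def2-SVP the barrier, counted from the reactant at its lowest located minimum, moves by 0.8 kcal/mol: the two values count as about the same; both barriers are in electronic energy in the gas phase. For the third, from B3LYP-D3(BJ)/def2-SVP to M06-2X/6-31G(d)//B3LYP-D3(BJ)/def2-SVP the barrier, counted from the reactant at its lowest located minimum, rises by 3.9 kcal/mol; both barriers are in electronic energy in the gas phase. For the fourth, from B3LYP-D3(BJ)/def2-SVP to M06-2X/def2-TZVP//B3LYP-D3(BJ)/def2-SVP the barrier, counted from the reactant at its lowest located minimum, rises by 2.4 kcal/mol; both barriers are in electronic energy in the gas phase. And for the fifth, from B3LYP-D3(BJ)/def2-SVP to ωB97X-D/def2-SVP//B3LYP-D3(BJ)/def2-SVP the barrier, counted from the reactant at its lowest located minimum, rises by 4.1 kcal/mol; both barriers are in electronic energy in the gas phase.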